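`[Rh+2:6]<-1<-2<-3<-4(<-[cH]5[cH]1[cH-]2[cH]3[cH]54)([O:5]C(C(C)(C)C)=[O:1])<-[n:4]1n(-c2ccccc2)cc(OC)c(=O)c1-c1n(C)nc[cH:3]1`

A: On both sides of this step the cyclopentadienyl ring, N4 and O5 stay on Rh6, and the phenyl group, the methoxy group, the ring carbonyl and the methyl group of the pyrazole keep their places.

B: The step is `[Rh+2:6]<-1<-2<-3<-4(<-[cH]5[cH]1[cH-]2[cH]3[cH]54)([O:5]C(C(C)(C)C)=[O:1])<-[n:4]1n(-c2ccccc2)cc(OC)c(=O)c1-c1n(C)nc[cH:3]1>>[Rh+2:6]1<-2<-3<-4<-5(<-[O:5]=C([OH:1])C(C)(C)C)(<-[cH]6[cH-]2[cH]5[cH]4[cH]63)<-[n:4]2n(-c3ccccc3)cc(c(c2-c2[c:3]1cnn2C)=O)OC`. Both energies and geometries were taken from OrbMol v2 (a neural network potential).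

A: At the start Rh6 holds cyclopentadienyl and pivalate. The pyridazinone holds Rh6 through N4, and the pyrazole sits on the ring carbon beside N4, with C3 next along the pyrazole and H3 on C3. At the start C3 touches Rh6, although the drawing gives no bond.

B: By the drawing, Rh6-C3 and H3-O1 form, and C3-H3 breaks. The change drawn is a metalation of an aromatic carbon by rhodium, with the proton passed to a bound carboxylate. The whole holds one positive charge overall, with no counterion.

A: The start is the form with one carboxylate arm free, and the cost of reaching it from the chelate is left out. After the step a ring runs through Rh6, C3, the two carbons that join the heterocycles, and N4, and O5 belongs to a neutral acid with the former H3 on O1.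

B: The forecaster had the structures, the kind of step and a remark on the starting form, and no number. Tell its reasoning.

A: The forecaster reasoned that a plain cyclopentadienyl ring donated less than a fully methylated one and left rhodium fairly electrophilic in a cationic complex. It judged that N4 anchored the metal while the adjacent pyrazole held C3 and H3 against Rh6, so that forming the new bond gave a strained but favourable metallacycle. It saw little reorganisation ahead, with O1 free to reach H3 and the carbon-hydrogen bond already at the metal. It took the pyrazole carbon as electron-rich, its hydrogen as reasonably acidic and pivalate as a strong internal base, and it looked for a low barrier with a concerted proton transfer. It placed the saddle point fairly central, slightly early to mid, with the metal-carbon bond nearly formed and the proton moving toward O1. For the form after the step it weighed a strong metal-carbon bond and a neutral acid held through its carbonyl oxygen against the lost attraction between carboxylate and cation, and it settled on a mild release of energy.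

B: Now the calculation. OrbMol v2 approximates ωB97M-V/def2-TZVPD; a small network trained at that level on similar steps corrected its electronic energies. Zero-point energy is left out of the electronic energies, and a hydrogen moves in this step.

A: What does the step cost?

B: The scale is gas-phase electronic energy, from the starting form. The path climbs over an 11.2 kcal/mol barrier. The path was traced from a single starting conformer.

A: On the barrier the forecaster named 10.0 kcal/mol, which is 1.2 kcal/mol too low. Where does the path end?

B: Counted from the start, the final form is 2.9 kcal/mol lower. On the end minus the start the forecaster gave -4.0 kcal/mol, which is 1.1 kcal/mol too low.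

A: How far does the metal travel toward C3?

B: Before the step Rh6-C3 is 2.37 Å, at the transition state 2.11 Å, after the step 1.99 Å. On Rh6-C3 at the saddle the forecaster offered 2.14 Å, which is 0.03 Å too long.

A: And the hydrogen on its way across?

B: Before the step C3-H3 is 1.08 Å, at the saddle point 1.32 Å. On C3-H3 in the transition state the forecaster offered 1.33 Å, which is 0.01 Å too long. H3-O1 is 1.29 Å at the transition state and 0.98 Å after the step. At the transition state the angle C3-H3-O1 comes to 173°.

A: What do the other atoms around the metal do meanwhile?

B: At the saddle point Rh6-O5 reads 2.08 Å; it is 2.03 Å before the step and 2.14 Å after the step. At the transition state the angle O5-Rh6-C3 comes to 94°. The angle N4-Rh6-C3 is 78° at the transition state and 77° after the step.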